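Let us start with what is drawn on the board. The diene `[CH2:3]=[CH:9][C:4](=[CH2:2])C(F)(F)F` carries a trifluoromethyl group on C4, an inner carbon, and its two methylene ends are C2 and C3. The partner `N#C/[CH:1]=[CH:6]/Cl` has a cyano group on C1 and a chlorine on C6. C3-C1 forms and C2-C6 forms, and the product `N#C[C@@H]1CC=C(C(F)(F)F)C[C@H]1Cl` is a cyclohexene.

What would one say with no computer at hand? The forecaster reasoned that the cyano group would make the alkene a reasonable partner for a diene. It thought that the chlorine would push the barrier up somewhat against a plain cyanoalkene. The trifluoromethyl group was expected to deplete the diene and to slow the cycloaddition. The forecaster concluded that the barrier should lie above that of the unsubstituted pairing of butadiene with acrylonitrile. For the reaction energy, the forecaster reasoned that trading two pi bonds for two sigma bonds should release a great deal of energy, and it thought that lost conjugation of the cyano group would take something off.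

Now we need a convention: barriers are counted from the separated molecules; unless something else is named they are given in electronic energy, in the gas phase, at ωB97M-V/def2-TZVP//B3LYP-D3(BJ)/def2-SVP. For our saddle point, a ring of six reacting atoms in the endo shape, we write down a barrier of 19.8 kcal/mol in electronic energy above the separated molecules at ωB97M-V/def2-TZVP//B3LYP-D3(BJ)/def2-SVP in the gas phase. On that height, the blind forecast of 22.5 kcal/mol for the barrier in electronic energy above the separated molecules at ωB97M-V/def2-TZVP//B3LYP-D3(BJ)/def2-SVP in the gas phase was 2.7 kcal/mol too high. The blind forecast of -38.0 kcal/mol for the reaction energy in electronic energy between the separate, relaxed molecules of the two sides at ωB97M-V/def2-TZVP//B3LYP-D3(BJ)/def2-SVP in the gas phase was 13.8 kcal/mol too high.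

Next we walk through the kinds of energy for this same saddle point. With the vibrations in their ground states counted, we have a barrier of 21.3 kcal/mol in electronic energy with zero-point energy above the separated molecules at ωB97M-V/def2-TZVP//B3LYP-D3(BJ)/def2-SVP in the gas phase. The enthalpy of activation is the difference in heat content between the saddle point and the starting molecules, thermal terms included. Here it appears as a barrier of 20.6 kcal/mol in enthalpy above the separated molecules at ωB97M-V/def2-TZVP//B3LYP-D3(BJ)/def2-SVP in the gas phase. Then comes a barrier of 33.9 kcal/mol in free energy (harmonic, 1 atm) above the separated molecules at ωB97M-V/def2-TZVP//B3LYP-D3(BJ)/def2-SVP in the gas phase. Treating the low modes differently leads to a barrier of 35.0 kcal/mol in free energy (low modes after Grimme, 1 atm) above the separated molecules at ωB97M-V/def2-TZVP//B3LYP-D3(BJ)/def2-SVP in the gas phase. Changing the standard state as well leaves us with a barrier of 33.1 kcal/mol in free energy (low modes after Grimme, 1 M) above the separated molecules at ωB97M-V/def2-TZVP//B3LYP-D3(BJ)/def2-SVP in the gas phase.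

Finally the level of theory, geometries untouched: keeping the structures of the saddle point and of the minima on both sides as B3LYP-D3(BJ)/def2-SVP gave them, the barrier in electronic energy above the separated molecules in the gas phase is 13.1 kcal/mol at B3LYP-D3(BJ)/def2-SVP, 16.2 kcal/mol at M06-2X/6-31G(d), 19.6 kcal/mol at M06-2X/def2-TZVP, 19.1 kcal/mol at ωB97X-D/6-311+G(d,p) and 19.8 kcal/mol at ωB97M-V/def2-TZVP.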